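In `CC(=O)[C:7]#[N+:4][O-:3].CO[C@H](C)[CH:2]=[O:5]>>CO[C@H](C)[C@H:2]1[O:3][N:4]=[C:7](C(C)=O)[O:5]1` you have two bonds to make, C7-O5 and O3-C2. As drawn, from left to right, this step is a 1,3-dipolar cycloaddition of a nitrile oxide to a carbonyl group. What do you have on the left? The nitrile oxide is a chain of three atoms: C7 is triple-bonded to N4, and N4 is singly bonded to O3. N4 carries the positive formal charge and O3 the negative one. C7 also holds an acetyl group. The partner is an aldehyde: C2 is double-bonded to O5 and holds one hydrogen, and its remaining bond goes to a stereocentre bearing a methoxy group, a methyl group and a hydrogen. And what has to be broken? As drawn, no bond breaks: O5-C2 drops to a single bond, and C7-N4 drops to a double bond. Where are the formal charges in the product? You find none there. Its five-membered ring runs C2, O3, N4, C7, O5. What is new at C2? It is now a stereocentre, drawn with one defined configuration. The barriers told here are electronic energies, all at B3LYP-D3(BJ)/def2-SVP; every structure stays as optimised in the gas phase; a solvent model changes the energy alone; a barrier is counted from the separated molecules. From the gas phase to a conductor-like polarizable continuum model of toluene this step's barrier goes from 8.6 kcal/mol to 10.5 kcal/mol; that makes a shift of +1.9 kcal/mol. Across the 72 steps counted in this class, the median of the shifts is +1.5 kcal/mol, and +1.2 kcal/mol to +1.9 kcal/mol is the span of eight in ten; this step belongs to those counted and lies at the upper edge of that span. Where a further step of this class comes in, add 1.5 kcal/mol to its barrier in the gas phase to estimate the one in the conductor-like model of toluene; the margin that goes with the estimate is 0.4 kcal/mol, the farthest that the span runs from its median; the margin speaks of the shift alone and leaves open whether the continuum model is right. With this step's own numbers the rule reads 8.6 kcal/mol plus 1.5 kcal/mol, or 10.1 kcal/mol; the calculation in the conductor-like model of toluene gives 10.5 kcal/mol, and that leaves 0.4 kcal/mol, inside the margin; with nothing added the gap would be 1.9 kcal/mol.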